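`F[C:1]F.C[Si](C)(C)[CH:4]=[C:7](C)C`

Which of C1-C7, C1-C4 and C7-C4 have to be made or broken in `F[C:1]F.C[Si](C)(C)[CH:4]=[C:7](C)C>>C[Si](C)(C)[C@@H:4]1[C:1](F)(F)[C:7]1(C)C`?

The step drawn here, read from left to right, is an addition of a singlet carbene to an alkene (cyclopropanation).

What are the two molecules on the left? One is difluorocarbene, `F[C:1]F`: C1 carries two fluorine atoms and has no other bond. The other is the alkene `C[Si](C)(C)[CH:4]=[C:7](C)C`, whose double bond joins C4 to C7. C4 carries one hydrogen and a trimethylsilyl group, and C7 carries two methyl groups.

What stands on the right? A single molecule, `C[Si](C)(C)[C@@H:4]1[C:1](F)(F)[C:7]1(C)C`. It is a cyclopropane, a ring of three carbons. The ring atoms are C1, C4 and C7.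

Which bonds are new, and which are gone? C1-C7 forms and C1-C4 forms, and both new bonds end at C1. C7-C4 drops to a single bond and stays in place between its two carbons. No bond is lost outright, and no atom leaves the molecule it started in.

What is new at the reacting atoms? C1 now has four bonds, two of them to fluorine. C4 is drawn with a defined configuration in the product.

A reaction energy is the difference between the separate, relaxed molecules of the two sides; the two levels differ in how the energy is computed, not in the structures: the geometries are those of B3LYP-D3(BJ)/def2-SVP; the energies are electronic, in the gas phase.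

From B3LYP-D3(BJ)/def2-SVP to B3LYP-D3(BJ)/def2-TZVP this step's reaction energy goes from -58.0 kcal/mol to -48.4 kcal/mol, a shift of +9.6 kcal/mol.

Among the 153 steps counted for this class, shifts run from +8.7 kcal/mol to +10.1 kcal/mol in eight cases of ten, with a median of +9.4 kcal/mol; this step is among those counted and lies inside that span.

Given a further step of the class, the reaction energy at B3LYP-D3(BJ)/def2-TZVP is estimated as the one at B3LYP-D3(BJ)/def2-SVP plus 9.4 kcal/mol, usually to within 0.7 kcal/mol, as far as that span reaches from the median; it is the shift's spread that the margin measures: how near either level comes to the true value is another matter.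

For this step the rule yields -58.0 kcal/mol plus 9.4 kcal/mol, that is -48.6 kcal/mol, where B3LYP-D3(BJ)/def2-TZVP gives -48.4 kcal/mol; the difference, 0.2 kcal/mol, is inside the margin; the rule aside, 9.6 kcal/mol separates the value at B3LYP-D3(BJ)/def2-SVP from the value at B3LYP-D3(BJ)/def2-TZVP.

How often such an estimate holds was counted on some computed cases of the class; for further cases it may hold less often.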